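`C[C:2](C(C(F)(F)F)C(F)(F)F)([CH3:8])[N+:1](C)(C)[O-:3]`

The bonds to be made and broken are H8-O3, H8-C8 and C2-N1, in the reaction `C[C:2](C(C(F)(F)F)C(F)(F)F)([CH3:8])[N+:1](C)(C)[O-:3]>>C[C:2](C(C(F)(F)F)C(F)(F)F)=[CH2:8].C[N:1](C)[OH:3]`. As drawn, from left to right, this step is a Cope elimination. The left side is one molecule, the amine oxide `C[C:2]([CH3:8])(C(C(F)(F)F)C(F)(F)F)[N+:1](C)(C)[O-:3]`. Its nitrogen, N1, bears a formal positive charge and has four partners: two methyl groups, the oxygen O3 and the carbon C2. O3 is bonded to N1 alone and bears a formal negative charge. C2 carries no hydrogen. Beyond N1, its partners are the methyl carbon C8, which holds H8, a further methyl group, and a carbon with one hydrogen and two trifluoromethyl groups. In the reactant, O3 and C8 are not bonded to each other; the chain between them runs through N1 and C2. The right side has two separate molecules. The alkene `[CH2:8]=[C:2](C)C(C(F)(F)F)C(F)(F)F` contains C2 and C8, and the hydroxylamine `C[N:1](C)[OH:3]` contains N1, O3 and H8. New on the product side is H8-O3, and O3 is now a hydroxyl oxygen bonded to N1. H8-C8 is gone: H8 passes from C8 to O3. C2-N1 is gone as well, and this cut separates the nitrogen, with its oxygen and two methyl groups, from the carbon skeleton. C8-C2 rises to a double bond, and C8 becomes a methylene end with two hydrogens. Neither N1 nor O3 bears a formal charge in the hydroxylamine. Each reaction energy is taken between the separate, relaxed molecules of the two sides; one set of geometries, optimised at B3LYP-D3(BJ)/def2-SVP, serves both levels; all energies are electronic energies in the gas phase. From B3LYP-D3(BJ)/def2-SVP to B3LYP-D3(BJ)/def2-TZVP this step's reaction energy goes from -6.7 kcal/mol to -13.3 kcal/mol: a shift of -6.6 kcal/mol. Over 81 counted steps of this class, the shift has its median at -3.1 kcal/mol; -4.4 kcal/mol to -2.0 kcal/mol holds eight of ten; this step is not among those counted; it lies under that span. With a further step of this class in hand, the estimate of the reaction energy at B3LYP-D3(BJ)/def2-TZVP is the value at B3LYP-D3(BJ)/def2-SVP less 3.1 kcal/mol; 1.3 kcal/mol is the margin, as far as that span reaches from the median; it is the shift's spread that the margin measures: how near either level comes to the true value is another matter. For this step the rule yields -6.7 kcal/mol less 3.1 kcal/mol, that is -9.8 kcal/mol; at B3LYP-D3(BJ)/def2-TZVP the calculation gives -13.3 kcal/mol, 3.5 kcal/mol away, outside the margin; if the 3.1 kcal/mol is left out, the gap comes to 6.6 kcal/mol.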